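`C[C:9](=O)[CH:2](C)O[C:3](O)=[O:6]`

The ring of atoms in which the bonds change, at the saddle point of this step, has four members, C2, C3, O6 and C9, and they are labelled in this reaction: `C[C:9](=O)[CH:2](C)O[C:3](O)=[O:6]>>C[C:9](=O)[O:6][C:3]1(O)O[CH:2]1C`. A carbon-carbon bond forms, a carbon-oxygen bond forms, a carbon-carbon bond breaks and a carbon-oxygen double bond becomes a single bond: this pattern the step shares with the other members of its class, steps that start from one molecule, all from two public data sets, all recomputed at one level. For the class it counts which bonds change and which of them share an atom, nothing else in the molecule; no member has more than 10 non-hydrogen atoms.

The reactant is an open chain with a ketone at one end and a monoester of carbonic acid at the other. C9 is the ketone carbon: it bears a methyl group and its carbonyl oxygen, and it is joined to C2. C2 carries one hydrogen, a methyl group and the oxygen atom that links it to C3. C3 bears that linking oxygen, a hydroxyl group and the doubly bonded O6. In this one step C2-C9 breaks, C2-C3 forms, C9-O6 forms and C3-O6 drops to a single bond. The product holds a new ring of three atoms: C2, C3 and the linking oxygen. Beside its two ring bonds, C3 now bears O6 and the hydroxyl group, while C2 bears its hydrogen and methyl group. O6 now joins C3 to C9, and C9, with its methyl group and carbonyl oxygen, is the carbonyl carbon of an acetate ester.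

B3LYP-D3(BJ)/def2-SVP, gas phase, for energies, geometries and harmonic frequencies alike; in this class one molecule passes through the saddle point, and both barriers count from the minimum at the reactant end of the path. To the electronic barrier is added the change in zero-point energy, the energy that a molecule's vibrations keep even at absolute zero. In electronic energy the barrier is 83.3 kcal/mol, with zero-point energy 81.0 kcal/mol: this step's correction comes to -2.3 kcal/mol. Over 118 counted steps of the class: a median correction of -2.3 kcal/mol, -3.8 kcal/mol to -1.5 kcal/mol for four in five; this step's correction lies inside that range. A margin of 1.5 kcal/mol around the electronic barrier less 2.3 kcal/mol took in at least four in five of these steps: keep it for a further step. Checked on this step itself: 81.0 kcal/mol from the rule, 81.0 kcal/mol from the calculation, a distance of 0.0 kcal/mol, inside the margin.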